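The bonds to be made and broken are read from the drawn reaction: `O=c1o[cH:2][c:9](C(F)(F)F)[cH:4][cH:7]1.CC(=O)[C:6]#[CH:1]>>CC(=O)[C:6]1=[CH:1][C@H:2]2OC(=O)[C@@H:7]1[CH:4]=[C:9]2C(F)(F)F`. The step drawn here, read from left to right, is a Diels-Alder reaction of a 2-pyrone with an alkyne. Two bonds form, C7-C6 and C2-C1, and none breaks as drawn. The pyrone is a six-membered ring of one oxygen and five carbons, and its two reacting atoms, C2 and C7, lie opposite each other in that ring. C9 and C4 link them on one side, and the ring oxygen and the carbonyl carbon link them on the other, with the oxygen bonded to C2 and the carbonyl carbon bonded to C7. C2, C4 and C7 each carry one hydrogen, and C9 bears the trifluoromethyl group. The alkyne is terminal: C1 carries a hydrogen and C6 carries an acetyl group. The new bonds join C2 to the hydrogen-bearing end of the alkyne and C7 to its acetyl-bearing end. The triple bond C6-C1 becomes a double bond, C4-C9 rises to a double bond, and C9-C2 and C7-C4 each drop to a single bond. In the product, C2 and C7 are bridgeheads and stereocentres, linked by three two-atom bridges: C6-C1, C4-C9, and the ring oxygen with the carbonyl carbon. One level serves throughout, B3LYP-D3(BJ)/def2-SVP, and the energies are electronic; every barrier is taken from the separated molecules; nothing was optimised in a solvent model: the gas-phase geometries are kept, and the energy in such a model is computed on them as they are. This step's barrier stands at 14.0 kcal/mol in the gas phase and at 15.3 kcal/mol in a conductor-like polarizable continuum model of acetonitrile, and the shift is +1.3 kcal/mol. In the class as counted, 389 steps, the same change of medium shifts the barrier by +1.3 kcal/mol in the median, and by +0.4 kcal/mol to +2.2 kcal/mol in eight of ten; this step, itself counted, lies within that span. When a further step of the class is taken up, the estimate of the barrier in the conductor-like model of acetonitrile is the value in the gas phase plus 1.3 kcal/mol, in most cases within 0.9 kcal/mol, the farthest that the span runs from its median; that margin is on the change of medium alone; with 0.9 kcal/mol of margin on 1.3 kcal/mol, eight cases of ten share the sign of the shift, while its size runs from +0.4 kcal/mol to +2.2 kcal/mol. Put to this step, the rule gives 14.0 kcal/mol plus 1.3 kcal/mol, or 15.3 kcal/mol: to the tenth the barrier computed in the conductor-like model of acetonitrile; had nothing been added, 1.3 kcal/mol would lie between the two.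

How often such an estimate holds was counted on some computed cases of the class; for further cases it may hold less often.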